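How does this reaction run from one end to the other, and how high is its barrier: `C[CH:1]=[N+:4]=[N-:9].FC(F)(F)[C:8]#[N:3]>>C[C@H:1]1[N:4]=[N:9][N:3]=[C:8]1C(F)(F)F`?

Two bonds have to be made, C1-C8 and N9-N3, and no atom leaves either molecule. The step drawn here, read from left to right, is a 1,3-dipolar cycloaddition of a diazo compound to a nitrile.

Now take the two partners in turn, slowly. In `C[CH:1]=[N+:4]=[N-:9]`, C1 carries a methyl group and one hydrogen and is double-bonded to N4, and N4 is double-bonded to the end nitrogen, N9; formal charges sit on those two nitrogens, plus on N4 and minus on N9. In `FC(F)(F)[C:8]#[N:3]`, C8 carries the trifluoromethyl group and is triple-bonded to N3.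

Now draw the product, `C[C@H:1]1[N:4]=[N:9][N:3]=[C:8]1C(F)(F)F`, and trace the labels: C1 is joined to C8 and N4, N9 sits between N4 and N3, and N3 is double-bonded to C8, so the atoms C1, N4, N9, N3 and C8 close a ring of five. The methyl group stays on C1 and the trifluoromethyl group stays on C8. Both formal charges are gone from the drawing. In that ring C1-N4 drops to a single bond. C8-N3, triple in the nitrile, is a double bond in the ring.

With the atoms placed, we can start walking along the path from the reactant end toward the product end, and for that you need two conventions. For energies, unless something else is named, an energy here is an electronic energy at B3LYP-D3(BJ)/def2-SVP in the gas phase, and a barrier is counted from the complex of the two partners. For bonds, bond orders are Wiberg bond orders in the IAO basis and charges are IAO charges.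

Now the path itself. The path runs in one stage. Where does the transition state lie? The transition state comes at 39% of the stretch of the path in which the bonds change. Keep your eye on C1-C8 and N9-N3 at this place: at 39% of the stretch of the path in which the bonds change the electronic energy at B3LYP-D3(BJ)/def2-SVP in the gas phase is 9.2 kcal/mol above the complex of the two partners, with C1-C8 at 2.04 Å (bond order 0.40), N9-N3 at 2.42 Å (0.22). How far have the bond changes come at the transition state? Judged by how far the bond changes have come at the transition state, 31% on average (under 40% early, over 60% late), the transition state is early; the per cent of the stretch says where it lies on the way, which is another measure. How high is the barrier? For this step there is a barrier of 9.2 kcal/mol in electronic energy above the complex of the two partners at B3LYP-D3(BJ)/def2-SVP in the gas phase. Beside it stands a barrier of 10.9 kcal/mol in electronic energy above the complex of the two partners at ωB97M-V/def2-TZVP//B3LYP-D3(BJ)/def2-SVP in the gas phase.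

Look again at C1-C8 and N9-N3 in the ring being closed: at 99% of the stretch of the path in which the bonds change the electronic energy at B3LYP-D3(BJ)/def2-SVP in the gas phase is 14.1 kcal/mol below the complex of the two partners, with C1-C8 at 1.51 Å (bond order 0.97), N9-N3 at 1.58 Å (0.91). At 99% of that stretch the path is not yet at its end: the energy there lies 3.0 kcal/mol above the minimum at the product end of the path. The calculation finds a reaction energy in electronic energy between the minima at the two ends of the path at B3LYP-D3(BJ)/def2-SVP in the gas phase that comes to -17.1 kcal/mol.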